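`C[C:2](=[O:5])/[CH:8]=[CH:3]\[O:9][C:6](=O)c1cccc(F)c1>>C/[C:2]([O:5][C:6](=O)c1cccc(F)c1)=[CH:8]/[CH:3]=[O:9]`

`C[C:2](=[O:5])/[CH:8]=[CH:3]\[O:9][CH:6]=O>>C/[C:2]([O:5][CH:6]=O)=[CH:8]/[CH:3]=[O:9]`

The two reactions drawn here belong to one class: read from left to right, each is a 1,5-shift of an acyl group between the two oxygens of an enol ester of a 1,3-dicarbonyl compound.

What stays the same in both reactions is the frame that carries the shift. The 3-fluorophenyl member and the hydrogen member each start from a chain of four carbons: a methyl group on C2, which carries the ketone oxygen O5, then C8 and C3, joined by a double bond, with O9 on C3. O9 bears the acyl carbon C6, whose own doubly bonded oxygen stays a carbonyl oxygen on both sides of the drawing.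

In each reaction one bond forms, O5-C6, and one breaks, O9-C6, so C6 passes from O9 to O5. In the same step the bonds of the chain are redrawn: C2-C8 rises to a double bond, C3-O9 rises to a double bond, O5-C2 drops to a single bond and C8-C3 drops to a single bond.

The one group that is changed sits on C6 itself, the atom that gains one of these bonds and loses the other. In the 3-fluorophenyl member C6 carries a ring of six carbons, joined through one ring carbon, with a fluorine at the meta position of that ring. In the hydrogen member C6 carries a hydrogen atom.

Each product is again an enol ester: O5 now bears C6 with its group, C2 carries the methyl group and is double-bonded to C8, and C3 is an aldehyde carbon with O9 as its carbonyl oxygen.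

All barriers here are electronic energies from one level, B3LYP-D3(BJ)/def2-SVP; for either member a barrier is the height above the reactant at its lowest located minimum; the geometries come from the gas phase for both media; no lower barrier is named where the two lie within 1.0 kcal/mol.

For the 3-fluorophenyl member the barrier in the gas phase is 19.0 kcal/mol, for the hydrogen member it is 14.5 kcal/mol: the hydrogen member has the lower one, by 4.5 kcal/mol.

In a conductor-like polarizable continuum model of toluene the calculation gives 18.9 kcal/mol for the 3-fluorophenyl member and 14.7 kcal/mol for the hydrogen member; the gap is 4.2 kcal/mol, and the lower barrier is the hydrogen member's.

The change from the gas phase to the conductor-like model of toluene moves the 3-fluorophenyl member's barrier by -0.1 kcal/mol and the hydrogen member's by +0.2 kcal/mol: the gap (the hydrogen member's barrier less the 3-fluorophenyl member's) goes from -4.5 kcal/mol to -4.2 kcal/mol and so moves by 0.3 kcal/mol.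

Among 311 counted pairs that 235 reactions of the class form, by size, the median move is 0.3 kcal/mol for a barrier and 0.2 kcal/mol for a gap, and eight gaps of ten move by 0.5 kcal/mol or less; of the 175 pairs whose gap is called in the gas phase, the order is kept in the conductor-like model of toluene by 158, turned round by none and too close to call for 17; this pair is among those counted.

If a further pair of this class is in question, what the gap is in the gas phase serves as the estimate in the conductor-like model of toluene, and 0.5 kcal/mol is what eight of ten keep within; a single barrier moves further, though by less than twice as much: 0.3 kcal/mol in the median against 0.2 kcal/mol; these numbers leave aside how near the continuum model comes to the truth.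

The gap of this pair moves by 0.3 kcal/mol, which lies within the 0.5 kcal/mol of eight in ten; the order of the two holds, with the hydrogen member the lower in the gas phase as in the conductor-like model of toluene.

How often such an estimate holds was counted on some computed cases of the class; for further cases it may hold less often.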